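Notes on what sits at the reacting atoms, as drawn: `C[N-:9][N+:5]#[C:6]c1ccccc1.C[C:1]#[C:8]C(F)(F)F>>C[n:9]1[n:5][c:6](-c2ccccc2)[c:8](C(F)(F)F)[c:1]1C`. The step drawn here, read from left to right, is a 1,3-dipolar cycloaddition of a nitrile imine to an alkyne.

The nitrile imine `C[N-:9][N+:5]#[C:6]c1ccccc1` is a three-atom chain: N9, N5, C6. N9 is the end with a methyl group and the formal negative charge. N5 stands in the middle, carries the formal positive charge and has no substituent of its own. C6 is the other end: it is triple-bonded to N5 and has a phenyl group attached directly. The alkyne `C[C:1]#[C:8]C(F)(F)F` has two different ends on its triple bond. C1 carries a methyl group; C8 carries a trifluoromethyl group, whose carbon holds three fluorines.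

Each end of the chain pairs with one end of the alkyne in the drawing. C6-C8 forms, which puts the phenyl-bearing carbon next to the carbon with the trifluoromethyl group. N9-C1 forms, which joins the two methyl-bearing atoms, nitrogen to carbon. N5 takes on no new bond. The product `C[c:1]1[c:8](C(F)(F)F)[c:6](-c2ccccc2)[n:5][n:9]1C` has a new five-membered ring made of N9, N5, C6, C8 and C1, with its two nitrogens adjacent and no formal charge left on either. C6-N5 and C8-C1, both triple on the left, are ring bonds there.

On geometries from B3LYP-D3(BJ)/def2-SVP throughout: electronic energies in the gas phase, with barriers from the complex of the two partners. At M06-2X/def2-TZVP this step's barrier is 10.5 kcal/mol, at ωB97M-V/def2-TZVP 8.8 kcal/mol: a move by -1.7 kcal/mol. In its class 121 steps are computed alike, median move -1.3 kcal/mol; between -1.9 kcal/mol and -0.9 kcal/mol fall eight of ten moves: this step lies inside that span. For a next step computed alike expect the barrier at ωB97M-V/def2-TZVP within 0.6 kcal/mol of its barrier at M06-2X/def2-TZVP plus the class's median: in the class itself that held for eight of ten or more of the steps. By themselves this step's two barriers differ by 1.7 kcal/mol; after the median is added the sum, 9.2 kcal/mol, stands 0.4 kcal/mol away, within the allowance. This step is itself among the 121 steps counted.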